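How high is the barrier of this step, and is there only one number for it?

Look first at the drawing: `CO[Si](OC)(OC)/[CH:5]=[CH:2]/[CH2:7][O:6][CH:1]=[CH2:9]>>CO[Si](OC)(OC)[C@@H:5]([CH2:9][CH:1]=[O:6])[CH:2]=[CH2:7]`. C5 carries the trimethoxysilyl group and is double-bonded to C2. Beside C2 stands C7, a methylene carbon joined to O6. O6 also holds C1, and C1 is double-bonded to the terminal methylene carbon C9.

As drawn, from left to right, this step is a Claisen-type [3,3]-sigmatropic rearrangement of an allyl vinyl or allyl aryl ether, sulfide or amine.

Reading across to the product, C9-C5 forms and O6-C7 breaks. C1-O6 rises to a double bond, and C7-C2 rises to a double bond. C9-C1 drops to a single bond, and C2-C5 drops to a single bond. At the transition state the reacting atoms form a ring of six atoms in a boat shape: they lie roughly as in the boat form of cyclohexane, not as in its chair form.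

Before any calculation, a forecaster looked at these structures. The forecaster reasoned that the boat shape should cost extra compared with a chair. It expected the silyl group at C5 to push the barrier higher still. The forecaster reasoned that the step should run downhill. It thought that a carbon-oxygen double bond would replace a carbon-carbon double bond and that a carbon-carbon single bond would replace a weaker carbon-oxygen single bond.

To answer with energies, we need a convention. Unless something else is named, barriers are counted from the reactant at its lowest located minimum and given in electronic energy, in the gas phase, at ωB97M-V/def2-TZVP//B3LYP-D3(BJ)/def2-SVP. The calculation arrives at a 38.5 kcal/mol barrier above the reactant at its lowest located minimum, in electronic energy at ωB97M-V/def2-TZVP//B3LYP-D3(BJ)/def2-SVP in the gas phase. The blind forecast of 34.0 kcal/mol for the barrier in electronic energy above the reactant at its lowest located minimum at ωB97M-V/def2-TZVP//B3LYP-D3(BJ)/def2-SVP in the gas phase was 4.5 kcal/mol too low.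

Your second question begins with the zero. The path starts in a minimum of its own, and that is another place to count from. That count yields a 37.0 kcal/mol barrier above the minimum at the reactant end of the path, in electronic energy at ωB97M-V/def2-TZVP//B3LYP-D3(BJ)/def2-SVP in the gas phase.

Then comes the level of theory. Level after level on the same structures (the saddle point and the minima on both sides, from B3LYP-D3(BJ)/def2-SVP), the barrier in electronic energy above the reactant at its lowest located minimum in the gas phase reads 31.5 kcal/mol at B3LYP-D3(BJ)/def2-SVP, 29.9 kcal/mol at B3LYP-D3(BJ)/def2-TZVP, 38.9 kcal/mol at M06-2X/6-311+G(d,p), 38.1 kcal/mol at ωB97X-D/def2-TZVP and 38.5 kcal/mol at ωB97M-V/def2-TZVP. The shifts can also be stated one by one. With B3LYP-D3(BJ)/def2-SVP as the reference, B3LYP-D3(BJ)/def2-TZVP//B3LYP-D3(BJ)/def2-SVP gives a barrier, counted from the reactant at its lowest located minimum, that is 1.6 kcal/mol lower, in electronic energy in the gas phase. Next, with B3LYP-D3(BJ)/def2-SVP as the reference, M06-2X/6-311+G(d,p)//B3LYP-D3(BJ)/def2-SVP gives a barrier, counted from the reactant at its lowest located minimum, that is 7.4 kcal/mol higher, in electronic energy in the gas phase. Finally, with B3LYP-D3(BJ)/def2-SVP as the reference, ωB97X-D/def2-TZVP//B3LYP-D3(BJ)/def2-SVP gives a barrier, counted from the reactant at its lowest located minimum, that is 6.6 kcal/mol higher, in electronic energy in the gas phase.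

Last comes the surrounding medium. At B3LYP-D3(BJ)/def2-SVP, in electronic energy, a conductor-like polarizable continuum model of acetonitrile in place of the gas phase moves the barrier, counted from the reactant at its lowest located minimum, by 0.9 kcal/mol: the two values count as about the same. Likewise, at B3LYP-D3(BJ)/def2-SVP, in electronic energy, the SMD (solvation model based on density) continuum model of acetonitrile in place of the gas phase moves the barrier, counted from the reactant at its lowest located minimum, by 0.9 kcal/mol: the two values count as about the same. At B3LYP-D3(BJ)/def2-SVP, in electronic energy, a conductor-like polarizable continuum model of toluene in place of the gas phase moves the barrier, counted from the reactant at its lowest located minimum, by 0.5 kcal/mol: the two values count as about the same. Likewise, at B3LYP-D3(BJ)/def2-SVP, in electronic energy, the SMD (solvation model based on density) continuum model of toluene in place of the gas phase moves the barrier, counted from the reactant at its lowest located minimum, by 0.6 kcal/mol: the two values count as about the same.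

Where does the step lead? The step has a -15.6 kcal/mol reaction energy between the minima at the two ends of the path, in electronic energy at ωB97M-V/def2-TZVP//B3LYP-D3(BJ)/def2-SVP in the gas phase. The path also shows a -16.1 kcal/mol reaction energy between the minima at the two ends of the path, in electronic energy at B3LYP-D3(BJ)/def2-SVP in the gas phase. The calculation adds a -16.3 kcal/mol reaction energy between the reactant and the product, each at its lowest located minimum, in electronic energy at ωB97M-V/def2-TZVP//B3LYP-D3(BJ)/def2-SVP in the gas phase. The blind forecast of -18.0 kcal/mol for the reaction energy in electronic energy between the reactant and the product, each at its lowest located minimum at ωB97M-V/def2-TZVP//B3LYP-D3(BJ)/def2-SVP in the gas phase was 1.7 kcal/mol too low, which counts as a hit.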